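`N#Cc1cccc([C@@H:1]2[CH2:6][C:9](=O)[CH2:8]2)c1`

Which bonds must be broken and made among C1, C6, C8 and C9 in `N#Cc1cccc([C@@H:1]2[CH2:6][C:9](=O)[CH2:8]2)c1>>N#Cc1cccc([CH:1]=[CH2:8])c1.O=[C:9]=[CH2:6]`, and what sits at each of these atoms?

The step drawn here, read from left to right, is a [2+2] cycloreversion of a cyclobutanone to a ketene and an alkene.

C6-C1 and C8-C9 break, and no pair of atoms that is unbonded in the reactant becomes bonded in the products. C6-C9 rises to a double bond, and C1-C8 rises to a double bond. The reactant `N#Cc1cccc([CH:1]2[CH2:6][C:9](=O)[CH2:8]2)c1` has a four-membered ring made up of C1, C6, C8 and C9, with the carbonyl oxygen on C9. C6 and C8 are methylene groups, each bonded to both C1 and C9. C1 carries one hydrogen and an aromatic ring with a cyano group meta to the point of attachment, and the drawing has a stereo mark on C1, though C1 is not a stereocentre, since only the labels tell C6 from C8. The alkene `[CH2:8]=[CH:1]c1cccc(C#N)c1` is a styrene, with the aromatic ring and one hydrogen on C1 and with C8 as the methylene end. The stereo mark on C1 is absent from this product. The ketene `[CH2:6]=[C:9]=O` is the parent ketene, in which C9 carries the oxygen and C6 is the methylene end.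

The comparison is of electronic energies in the gas phase; a reaction energy is the difference between the separate, relaxed molecules of the two sides; one set of geometries, optimised at B3LYP-D3(BJ)/def2-SVP, serves both levels. This step's reaction energy is 23.6 kcal/mol at B3LYP-D3(BJ)/def2-SVP and 17.4 kcal/mol at B3LYP-D3(BJ)/def2-TZVP, a shift of -6.2 kcal/mol. Within the class, over 53 counted steps, shifts run from -7.3 kcal/mol to -6.1 kcal/mol in eight cases of ten, with a median of -6.6 kcal/mol; among those counted, this step lies inside that span. With a further step of this class in hand, the estimate of the reaction energy at B3LYP-D3(BJ)/def2-TZVP is the value at B3LYP-D3(BJ)/def2-SVP less 6.6 kcal/mol, give or take 0.7 kcal/mol, that span's farthest reach from its median; what the margin covers is the shift's spread among the counted steps, not the error of either level. On this step: 23.6 kcal/mol less 6.6 kcal/mol gives 17.0 kcal/mol; the value computed at B3LYP-D3(BJ)/def2-TZVP is 17.4 kcal/mol, a gap of 0.4 kcal/mol, inside the margin. B3LYP-D3(BJ)/def2-TZVP puts this step's reaction energy too low: on the same geometries ωB97M-V/def2-TZVP gives +24.4 kcal/mol.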